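`C=C/[CH:4]=[N+:3](/C)[CH2-:5].c1ccc([C:8]#[CH:2])nc1`

Five atoms make up the ring in which the bonds change: C4, N3 and C5 from one partner, C8 and C2 from the other. The reaction as drawn is `C=C/[CH:4]=[N+:3](/C)[CH2-:5].c1ccc([C:8]#[CH:2])nc1>>C=C[C@H:4]1[N:3](C)[CH2:5][CH:2]=[C:8]1c1ccccn1`. The step drawn here, read from left to right, is a 1,3-dipolar cycloaddition of an azomethine ylide to an alkyne.

In the ylide `C=C/[CH:4]=[N+:3](\[CH2-:5])C`, N3 bears a methyl group and the formal positive charge, C5 is a methylene end with the formal negative charge, and C4 bears the vinyl group and one hydrogen. In the alkyne `[CH:2]#[C:8]c1ccccn1`, C2 is the terminal carbon with its hydrogen, and C8 carries the pyridine ring at the position next to the ring nitrogen. Two bonds form, C4-C8 and C5-C2, so the two carbons flanking N3 each take up one alkyne carbon and a ring closes. C4-N3 is drawn double on the left and drops to a single bond in the product `C=C[C@@H:4]1[C:8](c2ccccn2)=[CH:2][CH2:5][N:3]1C`, where the vinyl group stays on C4 and the pyridine ring on C8. C8-C2 is drawn triple on the left and double on the right, and C2 keeps its hydrogen.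

Distances and bond orders of the two new bonds carry the discussion from here, and by bond order is meant the Wiberg bond order in the IAO basis. Energies are given in electronic energy at B3LYP-D3(BJ)/def2-SVP in the gas phase and a barrier is counted from the complex of the two partners, unless something else is named. The pair to read on the way is C4-C8 with C5-C2. 1% of the way along the stretch of the path in which the bonds change, the electronic energy at B3LYP-D3(BJ)/def2-SVP in the gas phase lies 1.5 kcal/mol above the complex of the two partners; C4-C8 measures 2.92 Å (bond order 0.04), C5-C2 measures 2.62 Å (0.12).

Where does the transition state lie? The transition state comes at 14% of the stretch of the path in which the bonds change. Its height comes out as a 2.5 kcal/mol barrier above the complex of the two partners, in electronic energy at B3LYP-D3(BJ)/def2-SVP in the gas phase. Beside it stands a 4.7 kcal/mol barrier above the complex of the two partners, in electronic energy at ωB97M-V/def2-TZVP//B3LYP-D3(BJ)/def2-SVP in the gas phase.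

How far have C4-C8 and C5-C2 moved at that saddle point? At the transition state the two forming bonds stand, on average, at 15% of their change in bond order; under 40% counts as early and over 60% as late, so it is early; the per cent of the stretch measures something else, the place on the way. Which of the two has come further there? At the transition state, C4-C8 is less advanced than C5-C2. Do the two bonds change together or one after the other across the whole stretch? Along the path C4-C8 lags behind C5-C2. For each bond on its own, C5-C2 reaches half of its change at 27% of the stretch of the path in which the bonds change, and C4-C8 reaches half of its change at 68% of that stretch. The path runs in two stages through a single transition state, with no minimum between them.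

C4 and C8 are the atoms to look at next, beside C5 and C2. 98% of the way along the stretch of the path in which the bonds change, the electronic energy at B3LYP-D3(BJ)/def2-SVP in the gas phase lies 49.1 kcal/mol below the complex of the two partners; C4-C8 measures 1.56 Å (bond order 0.91), C5-C2 measures 1.53 Å (1.00). At 98% of that stretch the path is not yet at its end: the energy there lies 19.8 kcal/mol above the minimum at the product end of the path. For the whole step the calculation finds a reaction energy that comes to -68.9 kcal/mol between the minima at the two ends of the path, in electronic energy at B3LYP-D3(BJ)/def2-SVP in the gas phase.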